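The bonds to be made and broken are read from `CC[C:9]#[N+:4][N-:1][C:8](OC)=[O:6]>>CC[c:9]1[n:4][n:1][c:8](OC)[o:6]1`. As drawn, from left to right, this step is a ring closure of an N-acyl nitrile imine to a 1,3,4-oxadiazole. The ring closes through the carbonyl oxygen of the alkoxycarbonyl group on nitrogen, not through that group's alkoxy oxygen. The one bond to be made is C9-O6, and no bond is drawn as broken; the rest of the change lies in bond orders. The reactant is an open chain in which C9, N4, N1, C8 and O6 are linked in that order. C9 bears an ethyl group and is triply bonded to N4, which carries a formal positive charge; N1 carries a formal negative charge and is singly bonded to C8. C8 bears a methoxy group and is doubly bonded to O6. The new bond joins the two ends of that chain into a five-membered ring. C9-N4 is drawn double in the product, C8-O6 drops to a single bond, and N1-C8 rises to a double bond. Both formal charges are gone from the product as drawn. A barrier is counted from the reactant at its lowest located minimum; nothing was optimised in a solvent model: the gas-phase geometries are kept, and the energy in such a model is computed on them as they are; all barriers rest on electronic energies from B3LYP-D3(BJ)/def2-SVP. This step's barrier stands at 10.9 kcal/mol in the gas phase and at 12.5 kcal/mol in a conductor-like polarizable continuum model of acetonitrile; that makes a shift of +1.6 kcal/mol. In the class as counted, 134 steps, the shift of the barrier has +1.5 kcal/mol as its median and +0.6 kcal/mol to +1.9 kcal/mol as the span of eight in ten; this step belongs to those counted and lies within that span. Where a further step of this class comes in, its barrier in the gas phase plus 1.5 kcal/mol stands for the one in the conductor-like model of acetonitrile; the margin that goes with the estimate is 0.9 kcal/mol, the farthest that the span runs from its median; the margin is as wide as the shift scatters in the class and says nothing of a model's accuracy; with 0.9 kcal/mol of margin on 1.5 kcal/mol, eight cases of ten share the sign of the shift, while its size runs from +0.6 kcal/mol to +1.9 kcal/mol. For the step at hand, 10.9 kcal/mol plus 1.5 kcal/mol gives 12.4 kcal/mol; in the conductor-like model of acetonitrile the calculation finds 12.5 kcal/mol; the two lie 0.1 kcal/mol apart, inside the margin; had nothing been added, 1.6 kcal/mol would lie between the two.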